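The six-membered ring of `Cc1cccoc1=O` meets methoxyacetylene, `C#COC`, in the step drawn as `C[c:3]1c(=O)o[cH:8][cH:1][cH:7]1.CO[C:4]#[CH:5]>>CO[C:4]1=[CH:5][C@H:8]2OC(=O)[C@:3]1(C)[CH:7]=[CH:1]2`. In the ring, C3 carries a methyl group and is bonded to the lactone carbonyl carbon, while C8 is bonded to the ring oxygen. C3 and C8 stand opposite each other across the ring. On the alkyne, C4 carries the methoxy group and C5 carries a hydrogen. Two bonds form, C3-C4 and C8-C5, and the lactone unit ends up as a bridge between C3 and C8. In the product as drawn, C7-C1 rises to a double bond, while C3-C7 and C1-C8 each drop to a single bond. The triple bond C4-C5 ends as a double bond. The second member of the pair, `O=c1o[cH:8][cH:1][cH:7][c:3]1C(F)(F)F`, has a trifluoromethyl group on C3 in place of the methyl group, and nothing else differs. The changed group therefore sits directly on a reacting atom, at one end of the new bond C3-C4.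

From the structures one would expect a pairing of the inverse type. The forecaster reasoned that the alkyne would donate from its filled orbital into the empty orbital of the pyrone. A methyl group should slightly raise that empty orbital, and a trifluoromethyl group should lower it strongly. The trifluoromethyl group should also stabilize charge gathering at C3. Its size at C3 should give back part of this electronic gain. The forecaster concluded that the electronic effect would outweigh that cost and that the trifluoromethyl pyrone would have the lower barrier; it also guessed the size of the gap.

Energies are given in electronic energy at ωB97M-V/def2-TZVP//B3LYP-D3(BJ)/def2-SVP in the gas phase, unless something else is named, and a barrier is counted from the separated molecules. On the order of the two members, the blind forecast that the trifluoromethyl member would have the lower barrier holds: the barrier in electronic energy above the separated molecules at ωB97M-V/def2-TZVP//B3LYP-D3(BJ)/def2-SVP in the gas phase for the trifluoromethyl member, 20.7 kcal/mol, is lower than that for the methyl member, 22.2 kcal/mol. The blind forecast of 3.0 kcal/mol for the gap by which the trifluoromethyl member would lie below the other, both barriers taken in electronic energy above the separated molecules at ωB97M-V/def2-TZVP//B3LYP-D3(BJ)/def2-SVP in the gas phase, came out 1.5 kcal/mol too large, which counts as a hit. For the pair as drawn, the barrier in electronic energy above the separated molecules at ωB97M-V/def2-TZVP//B3LYP-D3(BJ)/def2-SVP in the gas phase of the methyl member lies 1.5 kcal/mol above that of the trifluoromethyl member. For comparison, the barrier in electronic energy above the separated molecules at B3LYP-D3(BJ)/def2-SVP in the gas phase for the methyl member, 17.6 kcal/mol, is higher than that for the trifluoromethyl member, 14.2 kcal/mol.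

The transition states come next, one forming bond at a time. Bond orders are Wiberg bond orders in the IAO basis, at B3LYP-D3(BJ)/def2-SVP. The changed group stands on C3. The bond to ask about now is C3-C4. In the two transition states, the share of its change in bond order that C3-C4 has made at the transition state of the trifluoromethyl member, 13%, is smaller than that at the transition state of the methyl member, 24%. For the other forming bond, which joins C8 to C5, the share of its change in bond order that C8-C5 has made at the transition state of the trifluoromethyl member, 52%, is larger than that at the transition state of the methyl member, 38%. Within the trifluoromethyl member, C8-C5 is further along than C3-C4 at the transition state of the trifluoromethyl member. Over both forming bonds, the mean share of their change in bond order that the two forming bonds have made at the transition state of the trifluoromethyl member, 33%, and that at the transition state of the methyl member, 31%, are about the same. On the position along the path, the transition state is early in both members. As for how evenly the two bonds change, the synchronicity at the transition state of the methyl member, 0.76, is larger than that at the transition state of the trifluoromethyl member, 0.41. At the end of the step, the reaction energy in electronic energy between the separate, relaxed molecules of the two sides at ωB97M-V/def2-TZVP//B3LYP-D3(BJ)/def2-SVP in the gas phase for the trifluoromethyl member, -48.6 kcal/mol, and that for the methyl member, -48.9 kcal/mol, are about the same.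

Does the progress of C3-C4 go along with the barrier in this pair?

In this pair the lower barrier in electronic energy above the separated molecules at ωB97M-V/def2-TZVP//B3LYP-D3(BJ)/def2-SVP in the gas phase goes with the smaller share of its change in bond order that C3-C4 has made at the transition state.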